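Picture what the forecaster had in front of it: the drawn structures, the bonds that change, and the question. It had no computed length and no energy. You can put yourself in the same seat. The reactant is `C[C:6](=[CH2:4])[CH:8](N)[C:7](N)=[CH2:9]`, and it falls apart into `C[C:6]([CH3:4])=[CH:8]N` and `N[C:7]#[CH:9]`.

What must happen, read off the drawings alone? H9 sits on C9, the end carbon of the amino-bearing alkene. C4 is the methylene end of the other alkene. C4-H9 forms, H9-C9 breaks and C8-C7 breaks. Count the reacting atoms with me: C4, C6, C8, C7, C9 and H9, a ring of six atoms.

How did the forecast go from there? The forecaster reasoned that making an alkyne out of an alkene is costly. It argued that the lost carbon-carbon bond and the lost vinylic bond to hydrogen would be repaid only in part by the new bond to hydrogen and the extra pi bond. The products should therefore lie above the reactant in energy, and the forecaster inferred that the transition state would be late. The hydrogen was expected to sit closer to its destination C4 than to its origin C9. The forecaster thought that the amino group on C8 would feed the developing double bond. It thought that the amino group on C7 would steady the growing alkyne. Both effects were expected to trim the barrier, and the forecaster judged that the step would still be costly.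

Now to the optimised saddle point, beginning with the hydrogen in flight. On its way to the methylene end you find a C4-H9 distance of 1.33 Å at the transition state. The forecast of 1.36 Å for C4-H9 was 0.03 Å too long, which counts as a hit. And the side it is leaving? There the structure has an H9-C9 distance of 1.44 Å. For this bond, the forecast of 1.42 Å for H9-C9 was 0.02 Å too short, which counts as a hit. The carbon skeleton is the third item, and it shows a C8-C7 distance of 1.53 Å at the reactant end of the path against a C8-C7 distance of 2.25 Å at the transition state.

How far have the bonds come? A word on definitions before we look: bond orders are Wiberg bond orders in the IAO basis and charges are IAO charges, at B3LYP-D3(BJ)/def2-SVP. With that settled, C4-H9 has made 54% of its change in bond order at the transition state, and H9-C9 has made 58% of its change in bond order. For the skeleton, C8-C7 has made 68% of its change in bond order. On average the three forming and breaking bonds stand at 60% of their change in bond order. Where on the path does the saddle point stand, then? The blind forecast that the transition state would be late holds: this is a late transition state.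

That leaves the energy, and you need the convention: barriers are counted from the minimum at the reactant end of the path; unless something else is named they are given in electronic energy, in the gas phase, at ωB97M-V/def2-TZVP//B3LYP-D3(BJ)/def2-SVP. Between the two ends, the calculation gives a 32.5 kcal/mol reaction energy in electronic energy between the minima at the two ends of the path at ωB97M-V/def2-TZVP//B3LYP-D3(BJ)/def2-SVP in the gas phase. How high is the climb? Two functionals come ahead of the reference one. One yields a barrier of 67.3 kcal/mol in electronic energy above the minimum at the reactant end of the path at B3LYP-D3(BJ)/def2-SVP in the gas phase. Another yields a barrier of 71.3 kcal/mol in electronic energy above the minimum at the reactant end of the path at M06-2X/def2-TZVP//B3LYP-D3(BJ)/def2-SVP in the gas phase. The reference comes out as a barrier of 73.7 kcal/mol in electronic energy above the minimum at the reactant end of the path at ωB97M-V/def2-TZVP//B3LYP-D3(BJ)/def2-SVP in the gas phase. On the height of this step, the blind forecast of 52.0 kcal/mol for the barrier in electronic energy above the minimum at the reactant end of the path at ωB97M-V/def2-TZVP//B3LYP-D3(BJ)/def2-SVP in the gas phase was 21.7 kcal/mol too low.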